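`Cl[C:4]1=[CH:8]C[CH:9]=[CH:7]1.C[CH:5]=[O:6]>>C[C@H:5]1[C@@H:9]2C[C@@H:8]([C:4](Cl)=[CH:7]2)[O:6]1`

`Cl[C:4]1=[CH:8]C[CH:9]=[CH:7]1.FC(F)(F)[CH:5]=[O:6]>>FC(F)(F)[C@H:5]1[C@@H:9]2C[C@@H:8]([C:4](Cl)=[CH:7]2)[O:6]1`

The pair shown is made of two reactions of a single class: each time, from left to right as drawn, a hetero-Diels-Alder reaction of a diene with a heterodienophile.

Both reactions have the same ring on the left-hand side: five carbons, chlorine on C4, double bonds C4-C8 and C9-C7, and one methylene carbon linking C8 to C9. The partner on the left-hand side is an aldehyde, with its carbon C5 double-bonded to oxygen O6; in the methyl member C5 bears a methyl group, in the trifluoromethyl member a trifluoromethyl group. The right-hand side of each reaction is a single bicyclic molecule, in which the methylene carbon bridges C8 and C9 across a new ring of six atoms: C5, C9, C7, C4, C8 and O6. Two bonds are new on the right-hand side, C9-C5 and C8-O6. C4-C8 drops to a single bond, C9-C7 drops to a single bond and C5-O6 drops to a single bond. C7-C4 rises to a double bond. The group on C5 is the one change from the methyl member to the trifluoromethyl member. It sits directly on an atom whose bonds change: on the left-hand side on the aldehyde carbon, on the right-hand side on C5 of the new ring, where that carbon is also bonded to C9 and O6.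

Lower means further towards the negative; at 1.0 kcal/mol or less apart, two reaction energies are too close to call; the reaction energies compared are electronic ones, for the gas phase; either member's reaction energy is a difference between the separate, relaxed molecules of the two sides: right-hand side less left-hand side; the structures of reactants and products were optimised once, at B3LYP-D3(BJ)/def2-SVP, and both levels use them.

The methyl member's reaction energy at B3LYP-D3(BJ)/def2-SVP amounts to -9.3 kcal/mol, the trifluoromethyl member's to -18.5 kcal/mol, so that the trifluoromethyl member lies 9.2 kcal/mol lower.

Taken at ωB97M-V/def2-TZVP, the reaction energy is -11.2 kcal/mol in the methyl member's case and -19.7 kcal/mol in the trifluoromethyl member's: the trifluoromethyl member is lower in reaction energy by 8.5 kcal/mol.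

Subtracting the methyl member's reaction energy from the trifluoromethyl member's gives the energy of a formal exchange: the trifluoromethyl member's reaction forwards, the methyl member's backwards.

Between B3LYP-D3(BJ)/def2-SVP and ωB97M-V/def2-TZVP the shifts in reaction energy are -1.9 kcal/mol for the methyl member, -1.2 kcal/mol for the trifluoromethyl member; the difference between the two changes by 0.7 kcal/mol, from -9.2 kcal/mol to -8.5 kcal/mol.

For 1,499 counted pairs from 1,358 reactions of the class, the median sizes are 1.3 kcal/mol for the shift of a reaction energy and 0.5 kcal/mol for the change of a difference; in eight pairs out of ten the change stays at 1.3 kcal/mol or less; for the 1,075 pairs that can be ranked at B3LYP-D3(BJ)/def2-SVP, the ranking at ωB97M-V/def2-TZVP is the same in 960, reversed in 2 and too close to call in 113; this pair is one of the pairs counted for the class.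

In the case of one more pair from this class, carry the difference at B3LYP-D3(BJ)/def2-SVP over unchanged; eight times out of ten the difference at ωB97M-V/def2-TZVP lies within 1.3 kcal/mol of that; in 960 of the 1,075 ranked pairs the lower member stays the same; for a single reaction energy the median shift is 1.3 kcal/mol: at least twice a difference's 0.5 kcal/mol; the counts compare one setting with the other and give no verdict on either level.

The rule, applied to this pair, misses by 0.7 kcal/mol, within the 1.3 kcal/mol allowed; the trifluoromethyl member stays the lower member, at B3LYP-D3(BJ)/def2-SVP and at ωB97M-V/def2-TZVP.

How often such an estimate holds was counted on some computed cases of the class; for further cases it may hold less often.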